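Two structures and the list of bonds that change were what the forecaster could see. It saw no number of the calculation: no energy, no distance, no bond order. The step leads from `C/[N:7]=[C:1](/[O:5][c:8]1ccccc1)C(F)(F)F` to `C[N:7]([C:1](=[O:5])C(F)(F)F)[c:8]1ccccc1`. In the first structure the phenyl ring is bound through C8 to O5, C1 carries the trifluoromethyl group, and N7 carries a methyl group. In the second, the same ring is bound to N7 and C1 is a carbonyl carbon. C8-N7 forms and C8-O5 breaks. O5-C1 rises to a double bond and C1-N7 drops to a single bond.

What would such a shift cost? The forecaster pictured the nitrogen lone pair attacking C8 within a compact arrangement of N7, C1, O5 and C8. That arrangement should force N7 to approach C8 from a poor angle. The unsubstituted ring would offer nothing to stabilise negative charge building on it, and the trifluoromethyl group on C1 should make N7 a poorer nucleophile. The forecaster concluded that these features would all add to the barrier.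

How long should the two partial bonds to C8 be? The forecaster reasoned that the compact arrangement would hold both to similar lengths. It expected C8-N7 to be a little longer than C8-O5.

What should the transition state look like? The forecaster pictured C8 roughly midway between N7 and O5. The forecaster judged the transition state central, with both bonds expected to be partly formed.

Now the energies. The level is ωB97M-V/def2-TZVP//B3LYP-D3(BJ)/def2-SVP in the gas phase and the energies are given in electronic energy, unless something else is named; a barrier is counted from the reactant at its lowest located minimum. From the imidate to the amide, the calculation arrives at a reaction energy in electronic energy between the separate, relaxed molecules of the two sides at ωB97M-V/def2-TZVP//B3LYP-D3(BJ)/def2-SVP in the gas phase that comes to -21.6 kcal/mol.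

How high is the pass between them? In the calculation the climb comes out as a barrier of 43.6 kcal/mol in electronic energy above the reactant at its lowest located minimum at ωB97M-V/def2-TZVP//B3LYP-D3(BJ)/def2-SVP in the gas phase. The blind forecast of 40.0 kcal/mol for the barrier in electronic energy above the reactant at its lowest located minimum at ωB97M-V/def2-TZVP//B3LYP-D3(BJ)/def2-SVP in the gas phase was 3.6 kcal/mol too low.

What motion carries C8 across from O5 to N7? The transition state has a single imaginary frequency of 618i cm-1. C8-N7 makes up 40% of the stretching of the two forming and breaking bonds in the imaginary mode, and C8-O5 makes up 60% of the stretching of the two forming and breaking bonds in the imaginary mode.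

How long are the two bonds at that point? The bond that breaks starts out with a C8-O5 distance of 1.39 Å at the reactant end of the path. The optimised structure of the transition state has a C8-O5 distance of 1.81 Å at the transition state, and the forecast of 1.90 Å for C8-O5 was 0.09 Å too long, which counts as a hit.

The new bond comes out of the path with a C8-N7 distance of 1.44 Å at the product end of the path. Its partial form stands at a C8-N7 distance of 1.93 Å at the transition state; the forecast of 2.00 Å for C8-N7 was 0.07 Å too long, which counts as a hit.

How does the charge lie on the three atoms around the moving ring? By bond order is meant the Wiberg bond order in the IAO basis, by charge the IAO charge, at B3LYP-D3(BJ)/def2-SVP. For O5 the calculation places -0.30 e on O5 at the reactant end of the path beside -0.39 e on O5 at the transition state. N7 shows -0.30 e on N7 at the reactant end of the path beside -0.24 e on N7 at the transition state. C8 itself has 0.20 e on C8 at the reactant end of the path beside 0.23 e on C8 at the transition state.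

How far have the bonds come at the top of the climb? The two bonds at C8 show a bond order of 0.45 for C8-N7 and a bond order of 0.49 for C8-O5. The two bonds at C1 show a bond order of 1.32 for O5-C1 and a bond order of 1.58 for C1-N7.

Measured against the two ends of the path, C8-N7 stands at 46% of its change in bond order, and C8-O5 stands at 49% of its change in bond order. On average the two forming and breaking bonds stand at 47% of their change in bond order. The optimised structure has a synchronicity of 0.97 at the transition state. At the transition state, C8-O5 and C8-N7 are about equally far along. Along the path the bonds change in one stage.

The blind forecast that the transition state would be central holds: the saddle point is central.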